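`c1[cH:8][c:7](CN2CCNS2(=O)=O)[cH:4][c:2](c1)[O:6][C:1]([CH:9]=[CH2:5])(C)C`

Two methyl groups and a vinyl group sit on C1, the carbon bonded to O6 in the reaction as drawn: `c1[cH:8][c:7](CN2CCNS2(=O)=O)[cH:4][c:2](c1)[O:6][C:1]([CH:9]=[CH2:5])(C)C>>N1(C[C:7]2=[CH:8]C=C[C:2]([C@H:4]2[CH2:5][CH:9]=[C:1](C)C)=[O:6])S(=O)(=O)NCC1`. On the other side of O6 stands C2, a carbon of a benzene ring. Next to C2 lies C4, which carries a hydrogen and is bonded to C7. C7 bears a methylene group joined to a nitrogen of a second ring, one that contains a sulfonyl group. On the other side of C7 lies C8, which also carries a hydrogen.

In kind, the step is a Claisen rearrangement of an allyl aryl ether.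

Which bonds have to change? Comparing the two sides, C5-C4 forms and C1-O6 breaks. C5, the terminal carbon of the vinyl group, is bonded to C4 in the product, and C4 there bears a hydrogen and the new chain. In that chain, C5-C9 drops to a single bond and C9-C1 becomes a double bond. In the ring, O6-C2 becomes double, C2-C4 and C7-C4 drop to single bonds, and C8-C7 rises to a double bond.

How long are the two reacting bonds in the three structures? The calculation returns C1-O6 measuring 1.45 Å at the path's start. The saddle point shows 2.17 Å for C5-C4 and 2.16 Å for C1-O6 at the saddle point. The new bond in the product measures C5-C4 at 1.57 Å in the path's last minimum.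

How far has each bond changed at the saddle point? Here, bond orders are Wiberg values, computed with GFN2-xTB. The two reacting bonds show a C5-C4 bond order of 0.33 at the transition state and a C1-O6 bond order of 0.24. The chain between C1 and C5 has a C9-C1 bond order of 1.41 and a C5-C9 bond order of 1.48. Around C2, the structure has an O6-C2 bond order of 1.46 and a C2-C4 bond order of 1.19. Around C7, the ring has a C7-C4 bond order of 1.25 and a C8-C7 bond order of 1.55.

How high is the barrier? Gas-phase electronic energy is meant, counted from the path's first minimum, unless noted. A neural network potential named OrbMol v2 supplied both energies and geometries. The calculation gives a barrier of 36.7 kcal/mol. The path was traced from a single starting conformer.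

Where does the step come out? The step carries a reaction energy of 12.4 kcal/mol, from start to end of the path. The potential approximates ωB97M-V in def2-TZVPD. To match DFT on like steps, the energy of the saddle point was lowered by three tenths of a kcal/mol.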